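As drawn, `N#Cc1cccc(-c2ccc(-[c:1]3[n:6][s:9][c:8](=O)[o:3]3)o2)c1>>N#Cc1cccc(-c2ccc([C:1]#[N+:6][S-:9])o2)c1.O=[C:8]=[O:3]` has a furan ring on C1, and that furan carries a cyanophenyl group. C8 bears a carbonyl oxygen and stands between S9 and O3, while N6 stands between C1 and S9. The heterocycle of the reactant is a five-membered ring. Two ring bonds break, C1-O3 and S9-C8. On the right stand carbon dioxide, made of C8, O3 and the carbonyl oxygen, and a nitrile sulfide in which C1 is triply bonded to N6 and N6 carries S9, with a formal positive charge on N6 and a formal negative charge on S9. As drawn, from left to right, this step is a loss of carbon dioxide from a 1,3,4-oxathiazol-2-one to a nitrile sulfide.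

The forecaster reasoned that both ring bonds must lengthen in one transition state, and that the incipient carbon dioxide and the growing bond between C1 and N6 should repay part of that cost. It reasoned that the furan should conjugate with the forming nitrile sulfide, and it expected only a slight drop in the barrier from that. The forecaster judged carbon dioxide extremely stable, but it judged the nitrile sulfide a high-energy dipole with a weak nitrogen-sulfur linkage. It concluded that the fragmentation should be uphill in electronic energy, and it expected conjugation to trim this without making the step downhill.

For the numbers that follow, barriers are counted from the reactant at its lowest located minimum; unless something else is named they are given in electronic energy, in the gas phase, at ωB97M-V/def2-TZVP//B3LYP-D3(BJ)/def2-SVP. The calculation finds a barrier of 44.1 kcal/mol in electronic energy above the reactant at its lowest located minimum at ωB97M-V/def2-TZVP//B3LYP-D3(BJ)/def2-SVP in the gas phase. The blind forecast of 33.0 kcal/mol for the barrier in electronic energy above the reactant at its lowest located minimum at ωB97M-V/def2-TZVP//B3LYP-D3(BJ)/def2-SVP in the gas phase lies 11.1 kcal/mol under the calculated value.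

That figure is one of several for the same saddle point. Zero-point motion comes next, with a barrier of 41.9 kcal/mol in electronic energy with zero-point energy above the reactant at its lowest located minimum at ωB97M-V/def2-TZVP//B3LYP-D3(BJ)/def2-SVP in the gas phase. The enthalpy of activation is the enthalpy difference between the transition state and the reactant, which puts thermal energy of motion and the pressure-volume term on top of the electronic and zero-point energies. Its value here is a barrier of 42.5 kcal/mol in enthalpy above the reactant at its lowest located minimum at ωB97M-V/def2-TZVP//B3LYP-D3(BJ)/def2-SVP in the gas phase. The next kind of energy brings a barrier of 40.3 kcal/mol in free energy (harmonic, 1 atm) above the reactant at its lowest located minimum at ωB97M-V/def2-TZVP//B3LYP-D3(BJ)/def2-SVP in the gas phase. At the level of the geometries, going from electronic energy to free energy (harmonic, 1 atm) at B3LYP-D3(BJ)/def2-SVP in the gas phase lowers the barrier, counted from the reactant at its lowest located minimum, by 3.8 kcal/mol. A separate handling of the low modes gives a barrier of 40.9 kcal/mol in free energy (low modes after Grimme, 1 atm) above the reactant at its lowest located minimum at ωB97M-V/def2-TZVP//B3LYP-D3(BJ)/def2-SVP in the gas phase. The other standard state comes with a barrier of 40.3 kcal/mol in free energy (harmonic, 1 M) above the reactant at its lowest located minimum at ωB97M-V/def2-TZVP//B3LYP-D3(BJ)/def2-SVP in the gas phase and a barrier of 40.9 kcal/mol in free energy (low modes after Grimme, 1 M) above the reactant at its lowest located minimum at ωB97M-V/def2-TZVP//B3LYP-D3(BJ)/def2-SVP in the gas phase.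

The zero of the count is a choice too. A second starting point gives a barrier of 44.0 kcal/mol in electronic energy above the minimum at the reactant end of the path at ωB97M-V/def2-TZVP//B3LYP-D3(BJ)/def2-SVP in the gas phase.

The step leads to its products. The geometry level has a reaction energy in electronic energy between the minima at the two ends of the path at B3LYP-D3(BJ)/def2-SVP in the gas phase that comes to 7.8 kcal/mol. The single-point level has a reaction energy in electronic energy between the minima at the two ends of the path at ωB97M-V/def2-TZVP//B3LYP-D3(BJ)/def2-SVP in the gas phase that comes to 18.1 kcal/mol. The separated products come with a reaction energy in electronic energy between the separate, relaxed molecules of the two sides at ωB97M-V/def2-TZVP//B3LYP-D3(BJ)/def2-SVP in the gas phase that comes to 22.2 kcal/mol. The blind forecast of 10.0 kcal/mol for the reaction energy in electronic energy between the separate, relaxed molecules of the two sides at ωB97M-V/def2-TZVP//B3LYP-D3(BJ)/def2-SVP in the gas phase lies 12.2 kcal/mol under the calculated value.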